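The problem as it is set. Given is the step `C[CH:1](C)/[N+:9](=N\O)[O-:3]>>C[CH:1](C)[O:3]/[N:9]=N/O`. The convention for the answer: the level is B3LYP-D3/TZVP in the gas phase and the energies are given in electronic energy, unless something else is named; a barrier is counted from the reactant as the data set optimised it on its own. The RGD1 data set gives the energies, at B3LYP-D3/TZVP; ours, on the set's geometries, are the bond orders and charges, at B3LYP-D3(BJ)/def2-SVP; the set assigned the saddle point to this reaction with a trained classifier, and it reports no path followed from it at a DFT level. How high is the barrier, and which of the two changing bonds is further along at the transition state?

I read the structures before anything else. In the reactant `C[CH:1](C)/[N+:9]([O-:3])=N\O` the isopropyl carbon C1 is bonded to N9. N9 bears a formal positive charge and also holds O3, which bears a formal negative charge. N9 is double-bonded to a further nitrogen, and that nitrogen holds a hydroxyl group. In the product `C[CH:1](C)[O:3]/[N:9]=N/O` the carbon C1 is bonded to O3, and no formal charges are drawn. The bookkeeping is short. C1-O3 forms. C1-N9 breaks. O3 and N9 are bonded to each other on both sides, so the reacting atoms C1, N9 and O3 make a ring of three atoms at the saddle point. I commit to that: one carbon, shifted from an atom to its direct neighbour.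

What kind of transition state is that? Here I take up what a forecaster expected from the structures alone. The forecaster reasoned that a purely covalent shift over three atoms would be orbitally unfavourable. It reasoned that the transition state should therefore separate charge, with the isopropyl group expected to become cation-like and the nitrogen-oxygen unit expected to take up the negative charge. The forecaster thought that the two methyl groups on C1 would support the positive charge. The forecaster argued that giving up the drawn charge separation should release energy and should bring the barrier down. It reasoned that an ion-pair-like cleavage with no solvent around would nevertheless be costly. For the geometry, the forecaster pictured C1 bridging the short nitrogen-oxygen bond, so both partial bonds should be long and roughly alike, with the forming one expected to be the slightly shorter.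

Now the geometry. The saddle point shows 2.21 Å for C1-O3 and 2.11 Å for C1-N9 at the transition state. On the forming bond: the forecast of 2.12 Å for C1-O3 came out 0.09 Å too short, which counts as a hit. On the breaking bond: the forecast of 2.20 Å for C1-N9 came out 0.09 Å too long, which counts as a hit. The guess that the forming bond would be the slightly shorter did not hold, though: C1-O3 is longer than C1-N9.

Lengths of two different kinds of bond do not tell me how far each has changed. I need bond orders for that, and a word on what they are: the charges are IAO charges and the bond orders are of Wiberg's kind, in the IAO basis, at B3LYP-D3(BJ)/def2-SVP on the data set's geometries. The calculation gives a bond order of 0.23 for C1-O3 at the transition state and a bond order of 0.30 for C1-N9. On how far each has come: C1-O3 has made 20% of its change in bond order, and C1-N9 has made 66% of its change in bond order. That answers the second question: C1-N9 is further along than C1-O3 at the transition state. As a measure of how evenly the two bonds change, the calculation gives a synchronicity of 0.46 at the transition state.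

Is charge separated at the saddle point? The calculation finds C1 with a charge of 0.16 e at the transition state, O3 with a charge of -0.48 e and N9 with a charge of 0.08 e.

Now the energies. For the climb the calculation gives a barrier in electronic energy at B3LYP-D3/TZVP in the gas phase (above the reactant as the data set optimised it on its own) that comes to 57.1 kcal/mol. On the height: the blind forecast of 36.0 kcal/mol for the barrier in electronic energy at B3LYP-D3/TZVP in the gas phase (above the reactant as the data set optimised it on its own) came out 21.1 kcal/mol too low. Between the two sides the calculation gives a reaction energy in electronic energy at B3LYP-D3/TZVP in the gas phase (between the molecules of the two sides, each as the data set optimised it on its own) that comes to -6.9 kcal/mol. For the way back it gives a reverse barrier in electronic energy at B3LYP-D3/TZVP in the gas phase (above the product as the data set optimised it on its own) that comes to 64.0 kcal/mol.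

In short: a barrier of 57.1 kcal/mol in electronic energy at B3LYP-D3/TZVP in the gas phase (above the reactant as the data set optimised it on its own); C1-N9 further along than C1-O3 at the transition state.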